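`c1(C[CH:8]Oc2cc(Cl)c(cc2)Cl)ccccc1.[CH:7](=[CH2:9])C(=O)OC`

How close do C8 and C9 stand at the transition state of this addition?

The reaction as drawn is `c1(C[CH:8]Oc2cc(Cl)c(cc2)Cl)ccccc1.[CH:7](=[CH2:9])C(=O)OC>>[CH2:9]([C@H:8](Cc1ccccc1)Oc1ccc(c(Cl)c1)Cl)[CH:7]C(=O)OC`.

The step is an attack of a carbon radical on an alkene bearing an acceptor group.

Which bonds change? On the left, C8 has three bonds drawn: one to hydrogen, one to the oxygen of an aryl ether, and one to a benzyl group. The aryl ring of that ether carries two chlorine atoms. In the methyl acrylate, C9 is the methylene end of the double bond, and C7 carries the ester group. One bond forms, C8-C9. C9-C7 drops to a single bond. In the product, C7 has three bonds drawn: to hydrogen, to C9 and to the carbon of the ester group.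

What does the alkene look like among the reactants? Its double bond is drawn between C9 and C7, and the calculation returns a C9-C7 length of 1.32 Å at the path's start.

What do the two bonds look like at the saddle point? The computed structure shows C8-C9 at 2.31 Å at the saddle, alongside C9-C7 at 1.35 Å at the transition state.

And in the product? Here the structure shows C8-C9 at 1.55 Å in the path's last minimum, alongside C9-C7 at 1.48 Å at the product end of the path.

How high is the barrier to this addition? For the energies, barriers start from the complex of both partners, as gas-phase electronic energy.

Both geometries and energies are those of a neural network potential, OrbMol v2.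

The addition of the substrate to the methyl acrylate has a 5.9 kcal/mol barrier. Just one starting arrangement and conformer of the partners was followed.

What energy separates the two sides of the step? This addition has a reaction energy that comes to -22.9 kcal/mol between the path's two minima. The potential was trained to match ωB97M-V with def2-TZVPD.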